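`N[C:9]#[CH:2].N[CH2:8][CH2:7]O`

Student: How far does the barrier of this hydrogen transfer move when the same saddle point is evaluated with other functionals?

Tutor: Start with the bonds. C9-H8 forms and C2-H7 forms, while C8-H8 breaks and C7-H7 breaks. Two hydrogen atoms change owner in the same step.

Now look at who gives and who takes. The giving molecule is `N[CH2:8][CH2:7]O`. Its carbon C8 bears the amino group and H8, and the neighbouring carbon C7 bears the hydroxyl group and H7. The taking molecule is `N[C:9]#[CH:2]`, where C9 carries an amino group and is joined by a triple bond to C2. H8 goes to C9 and H7 goes to C2. As drawn, C7-C8 rises to a double bond, which leaves `N/[CH:8]=[CH:7]\O`. The bond C9-C2 goes from triple to double and the second product is `N[CH:9]=[CH2:2]`.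

Count the atoms that take part: C9, C2, H7, C7, C8 and H8. At the saddle point these reacting atoms form a ring of six atoms.

Before any number comes a convention. Here energies are given in electronic energy at B3LYP-D3(BJ)/def2-SVP in the gas phase, unless something else is named, and a barrier is counted from the separated molecules. That level is also the one at which the saddle point and the minima on both sides were optimised; every other level is a single point on those geometries.

How high is the climb at the geometry's own level? The calculation gives a barrier of 35.2 kcal/mol in electronic energy above the separated molecules at B3LYP-D3(BJ)/def2-SVP in the gas phase. What does the exchange of hydrogens return? It comes with a reaction energy of -27.0 kcal/mol in electronic energy between the separate, relaxed molecules of the two sides at B3LYP-D3(BJ)/def2-SVP in the gas phase.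

Now keep the functional and the basis set and leave out the dispersion term. The calculation then gives a barrier of 39.5 kcal/mol in electronic energy above the separated molecules at B3LYP/def2-SVP//B3LYP-D3(BJ)/def2-SVP in the gas phase. Against the starting level, going from B3LYP-D3(BJ)/def2-SVP to B3LYP/def2-SVP//B3LYP-D3(BJ)/def2-SVP, in electronic energy in the gas phase, raises the barrier, counted from the separated molecules, by 4.4 kcal/mol. The step itself is assigned a reaction energy of -26.9 kcal/mol in electronic energy between the separate, relaxed molecules of the two sides at B3LYP/def2-SVP//B3LYP-D3(BJ)/def2-SVP in the gas phase.

What happens with another functional and another basis set? The next calculation gives a barrier of 47.8 kcal/mol in electronic energy above the separated molecules at M06-2X/def2-TZVP//B3LYP-D3(BJ)/def2-SVP in the gas phase. For the shift, going from B3LYP-D3(BJ)/def2-SVP to M06-2X/def2-TZVP//B3LYP-D3(BJ)/def2-SVP, in electronic energy in the gas phase, raises the barrier, counted from the separated molecules, by 12.7 kcal/mol. The two sides are separated by a reaction energy of -22.0 kcal/mol in electronic energy between the separate, relaxed molecules of the two sides at M06-2X/def2-TZVP//B3LYP-D3(BJ)/def2-SVP in the gas phase.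

One functional remains, with that same basis set. It gives a barrier of 47.0 kcal/mol in electronic energy above the separated molecules at ωB97M-V/def2-TZVP//B3LYP-D3(BJ)/def2-SVP in the gas phase, along with a reaction energy of -23.7 kcal/mol in electronic energy between the separate, relaxed molecules of the two sides at ωB97M-V/def2-TZVP//B3LYP-D3(BJ)/def2-SVP in the gas phase. As for the shift, going from B3LYP-D3(BJ)/def2-SVP to ωB97M-V/def2-TZVP//B3LYP-D3(BJ)/def2-SVP, in electronic energy in the gas phase, raises the barrier, counted from the separated molecules, by 11.8 kcal/mol.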